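Student: I drew the azide and the alkyne, and I can close the ring two ways. How do I tell those two ways apart?

Tutor: Which carbon of the alkyne does the nitrogen with the methyl group bond to? The rest of this answer hangs on that one question, so let us take it slowly.

Start with the two molecules, the azide `C[N:3]=[N+:8]=[N-:7]` and the alkyne `Fc1ccc(C[C:4]#[CH:9])cc1`. The azide is a chain of three nitrogens: N3 carries the methyl group, N8 in the middle has a formal positive charge, and the terminal N7 has a formal negative charge. The alkyne has its triple bond between C4 and C9. C4 bears the methylene group with the fluorophenyl ring on it, and C9 bears a hydrogen atom.

Lay one molecule beside the other and the fork is plain to see. Both ends of the nitrogen chain must find a carbon, two bonds form on either path, and the ring that closes has five atoms. The pairing is all that differs. On the substituted carbon at substituted nitrogen path, drawn as `C[N:3]=[N+:8]=[N-:7].Fc1ccc(C[C:4]#[CH:9])cc1>>C[n:3]1[n:8][n:7][cH:9][c:4]1Cc1ccc(F)cc1`, N3-C4 and N7-C9 form and give `Cn1nncc1Cc1ccc(F)cc1`. On the substituted carbon at terminal nitrogen path, drawn as `C[N:3]=[N+:8]=[N-:7].Fc1ccc(C[C:4]#[CH:9])cc1>>C[n:3]1[n:8][n:7][c:4](Cc2ccc(F)cc2)[cH:9]1`, N3-C9 and N7-C4 form and give `Cn1cc(Cc2ccc(F)cc2)nn1`.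

A word on our measures, before we ask anything of the bonds: the bond orders are of Wiberg's kind, in the IAO basis and the charges are IAO charges, at B3LYP-D3(BJ)/def2-SVP. Three things are open. How far have the new bonds come at each transition state? Does one bond of a pair outrun its partner? And how high is each barrier?

Begin with the pairing of N3 with C4 and N7 with C9, where the reacting atoms form a ring of five atoms at the transition state. In the calculation, N3-C4 has made 20% of its change in bond order at the transition state of the substituted carbon at substituted nitrogen path, and N7-C9 has made 24% of its change in bond order. Does one of these two bonds outrun the other? At the transition state of the substituted carbon at substituted nitrogen path, N7-C9 and N3-C4 are about equally far along.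

Now the rival pairing, N3 with C9 and N7 with C4, again with a ring of five reacting atoms. Here the computed structure tells us that N3-C9 has made 22% of its change in bond order at the transition state of the substituted carbon at terminal nitrogen path, and N7-C4 has made 21% of its change in bond order. Put the same question to this pair. N3-C9 and N7-C4 are about equally far along at the transition state of the substituted carbon at terminal nitrogen path.

And where on the road from reactants to products do these two saddle points stand? The transition state is early in both paths.

Now for the heights, with one convention for every energy from here on: here the level is ωB97M-V/def2-TZVP//B3LYP-D3(BJ)/def2-SVP in the gas phase, energies are told in electronic energy and a barrier is measured from the separated molecules, save where something else is named. Set the two paths side by side, and going from the substituted carbon at substituted nitrogen path to the substituted carbon at terminal nitrogen path raises the barrier in electronic energy above the separated molecules at ωB97M-V/def2-TZVP//B3LYP-D3(BJ)/def2-SVP in the gas phase by 2.0 kcal/mol, from 18.1 kcal/mol to 20.1 kcal/mol. With those two barriers in hand, the substituted carbon at substituted nitrogen path is favoured over the substituted carbon at terminal nitrogen path, of the paths computed.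

What can we say about the two transition states themselves? Take them one atom at a time, beginning with the terminal nitrogen, which meets a different carbon on each path. The charge on N7 at the transition state of the substituted carbon at substituted nitrogen path, -0.17 e, and that at the transition state of the substituted carbon at terminal nitrogen path, -0.18 e, are about the same.

The two alkyne carbons come next. Read C4 against C4 and C9 against C9, whichever partner each one has. The pairing of N3 with C4 shows C4 with a charge of 0.00 e at the transition state of the substituted carbon at substituted nitrogen path and C9 with a charge of -0.23 e. The pairing of N3 with C9 shows C4 with a charge of -0.04 e at the transition state of the substituted carbon at terminal nitrogen path and C9 with a charge of -0.21 e. The nitrogen with the methyl group has its own two values, N3 with a charge of -0.21 e at the transition state of the substituted carbon at substituted nitrogen path and N3 with a charge of -0.19 e at the transition state of the substituted carbon at terminal nitrogen path.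

What about the two products, once the rings are closed? The reaction energy in electronic energy between the separate, relaxed molecules of the two sides at ωB97M-V/def2-TZVP//B3LYP-D3(BJ)/def2-SVP in the gas phase on the substituted carbon at substituted nitrogen path, -76.7 kcal/mol, and that on the substituted carbon at terminal nitrogen path, -76.0 kcal/mol, are about the same.

And how do the two barriers look from the calculations behind the geometries? The barrier in electronic energy above the separated molecules at B3LYP-D3(BJ)/def2-SVP in the gas phase on the substituted carbon at terminal nitrogen path, 14.4 kcal/mol, is higher than that on the substituted carbon at substituted nitrogen path, 12.0 kcal/mol.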